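`CC(=O)O[C:6]1=[C:9](C)[CH2:4][O:2][C:8](=O)[CH2:5]1>>CC(=O)O[C:6]([C:9](C)=[CH2:4])=[CH2:5].O=[C:8]=[O:2]`

`C[C:9]1=[C:6](C2CCC2)[CH2:5][C:8](=O)[O:2][CH2:4]1>>C[C:9]([C:6](C1CCC1)=[CH2:5])=[CH2:4].O=[C:8]=[O:2]`

Read from left to right, both reactions drawn here are of one class: each is a retro-hetero-Diels-Alder loss of carbon dioxide from a 3,6-dihydro-2-pyranone to a diene.

In both the acetoxy member and the cyclobutyl member, the reactant is a six-membered cyclic ester. Its ring runs from the ester oxygen O2 to the carbonyl carbon C8, on to the methylene carbon C5, then to C6, across a double bond to C9, on to the methylene carbon C4 and back to O2. C9 carries a methyl group in both members. Two bonds break, C5-C8 and C4-O2, and no bond forms between atoms that were apart. C5-C6 and C9-C4 each rise to a double bond, the C6-C9 double bond drops to a single bond, and O2-C8 rises to a double bond. The one group that differs stands on C6: the acetoxy member has an acetoxy group, attached through its single-bonded oxygen, and the cyclobutyl member has a cyclobutyl ring, attached through a ring carbon. C6 belongs to neither breaking bond; it is bonded to C5, an end of the breaking bond C5-C8. The products are carbon dioxide, which takes up C8 and O2, and a diene with the carbon chain C5, C6, C9, C4, still bearing the methyl group on C9 and the varied group on C6.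

The barriers are given in electronic energy, in the gas phase; which barrier is the lower is said only for gaps over 1.0 kcal/mol; both members' barriers are counted from the reactant at its lowest located minimum; no structure is optimised anew for either level: the geometries are those of B3LYP-D3(BJ)/def2-SVP. For the acetoxy member the barrier at B3LYP-D3(BJ)/def2-SVP is 39.4 kcal/mol, for the cyclobutyl member it is 38.1 kcal/mol; the gap is 1.3 kcal/mol, and the lower barrier is the cyclobutyl member's. At B3LYP-D3(BJ)/def2-TZVP one finds a barrier of 36.3 kcal/mol for the acetoxy member and of 35.4 kcal/mol for the cyclobutyl member, a gap of 0.9 kcal/mol: too close to call. With the change of level the acetoxy member's barrier moves by -3.1 kcal/mol and the cyclobutyl member's by -2.7 kcal/mol; taken as the cyclobutyl member's barrier less the acetoxy member's, the gap is -1.3 kcal/mol at B3LYP-D3(BJ)/def2-SVP and -0.9 kcal/mol at B3LYP-D3(BJ)/def2-TZVP, a move of 0.4 kcal/mol. Across 387 counted pairs of 306 reactions in this class, by size, the median move is 3.0 kcal/mol for a barrier and 0.4 kcal/mol for a gap, and eight gaps of ten move by 0.8 kcal/mol or less; among the 267 pairs with a called gap at B3LYP-D3(BJ)/def2-SVP the order is the same at B3LYP-D3(BJ)/def2-TZVP for 244, the other way round for none and too close to call for 23; this pair is among those counted. Should a further pair of this class come up, carry the gap over from B3LYP-D3(BJ)/def2-SVP to B3LYP-D3(BJ)/def2-TZVP unchanged and allow 0.8 kcal/mol, which covers eight cases of ten; the barriers themselves move at least twice as far: 3.0 kcal/mol in the median against 0.4 kcal/mol; these numbers leave aside how near either level comes to the truth. This pair's gap moves by 0.4 kcal/mol, within the allowance of 0.8 kcal/mol; the pair's order, called at B3LYP-D3(BJ)/def2-SVP, comes too close to call at B3LYP-D3(BJ)/def2-TZVP.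

How often such an estimate holds was counted on some computed cases of the class; for further cases it may hold less often.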